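Bonds to make, bonds to break: I read them off `CCOC(=O)C(F)(F)C[C:2](C(=O)OCC)=[CH2:5].F[C:8](F)F>>CCOC(=O)C(F)(F)C[C:2](C(=O)OCC)[CH2:5][C:8](F)(F)F`. C5-C8 forms. That is the one new bond. No bond breaks outright. C5-C2 is double on the left and turns into a single bond on the right.

What happens here is an attack of a carbon radical at the methylene carbon of an alkene that bears a carbonyl group.

Now the neighbours. C5 is a bare methylene: two hydrogens, and C2 as its only carbon neighbour on the left. C2 carries an ester group and a methylene linked to a carbon with two fluorines. That carbon carries a second ester group. C8 carries three fluorines and the unpaired electron. On the right, C8 has four bonds, and the unpaired electron sits on C2, next to its ester group.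

I have two questions on geometry. How close do C5 and C8 come at the saddle point? How far has C5-C2 stretched there? For the second I need a yardstick, and the reactant has a C5-C2 distance of 1.33 Å at the path's start. The saddle point shows C5-C8 at 2.39 Å at the transition state and a C5-C2 distance of 1.35 Å at the saddle. I want the right-hand side for scale too. I find C5-C8 at 1.53 Å at the end of the path and a C5-C2 distance of 1.49 Å at the path's product end.

Two things stay open. How high does the barrier lie, and where does the step finish? For the energies, counting starts at the complex of the two partners, in gas-phase free energy (298 K and 1 atm, low modes after Grimme).

The source of coordinates and energies is OrbMol v2, which is a neural network potential.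

For the climb, I get a barrier that comes to 3.3 kcal/mol. For the finish, I write down a -35.7 kcal/mol reaction energy between the two end minima. The start is one located arrangement of the partners, in one conformer, which need not be the lowest. The potential was built to copy ωB97M-V in def2-TZVPD.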